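Bonds to account for in `C/C(C(F)F)=[C:9]1/[CH2:6][C:8](=O)[O:4]1>>CC(C(F)F)=[C:9]=[CH2:6].O=[C:8]=[O:4]`: C6-C8 breaks and O4-C9 breaks. No new bond joins atoms that were apart; the remaining change sits in bonds already there. C6-C9 rises to a double bond, and C8-O4 rises to a double bond.

Reading the reactant: a four-membered ring carries a carbonyl group and an exocyclic carbon-carbon double bond. Around the ring the atoms run C9, C6, C8, O4 and back to C9. C8 holds the carbonyl oxygen, C6 is a methylene, and C9 holds the double bond out to the carbon with the methyl group and the difluoromethyl group. Cut the two ring bonds and the molecule falls into two fragments. C8, O4 and the carbonyl oxygen leave as `O=C=O`. C9 and C6 stay on the carbon skeleton as `[CH2:6]=[C:9]=C(C)C(F)F`, with two adjacent double bonds running from the substituted carbon through C9 to C6.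

As drawn, from left to right, this step is a loss of carbon dioxide from a 4-alkylidene beta-lactone to an allene.

Open points for this one saddle point: How high is it? From which starting point is that height counted? How far does the number move when the level of theory changes on the same structures? And where does the path end, measured from where it began?

What follows is electronic energy at ωB97M-V/def2-TZVP on geometries from B3LYP-D3(BJ)/def2-SVP in the gas phase wherever nothing else is named, with each barrier counted from the reactant at its lowest located minimum.

The step costs a barrier of 53.7 kcal/mol in electronic energy above the reactant at its lowest located minimum at ωB97M-V/def2-TZVP//B3LYP-D3(BJ)/def2-SVP in the gas phase.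

Now the starting point of the count. The path has a minimum of its own at its reactant end. Counting from that one, the calculation has a barrier of 53.7 kcal/mol in electronic energy above the minimum at the reactant end of the path at ωB97M-V/def2-TZVP//B3LYP-D3(BJ)/def2-SVP in the gas phase.

Next, the level of theory. Keeping the structures of the saddle point and of the minima on both sides as B3LYP-D3(BJ)/def2-SVP gave them, the barrier in electronic energy above the reactant at its lowest located minimum in the gas phase is 49.6 kcal/mol at B3LYP-D3(BJ)/def2-SVP, 57.3 kcal/mol at M06-2X/6-31G(d), 52.8 kcal/mol at ωB97X-D/6-311+G(d,p), 53.7 kcal/mol at ωB97X-D/def2-TZVP and 53.7 kcal/mol at ωB97M-V/def2-TZVP.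

Each of these can also be written as a shift against the level that produced the geometries. Taking the shifts one at a time, set against B3LYP-D3(BJ)/def2-SVP, M06-2X/6-31G(d)//B3LYP-D3(BJ)/def2-SVP raises the barrier, counted from the reactant at its lowest located minimum, by 7.7 kcal/mol, both in electronic energy in the gas phase. Next in the row, set against B3LYP-D3(BJ)/def2-SVP, ωB97X-D/6-311+G(d,p)//B3LYP-D3(BJ)/def2-SVP raises the barrier, counted from the reactant at its lowest located minimum, by 3.2 kcal/mol, both in electronic energy in the gas phase. Closing the row, set against B3LYP-D3(BJ)/def2-SVP, ωB97X-D/def2-TZVP//B3LYP-D3(BJ)/def2-SVP raises the barrier, counted from the reactant at its lowest located minimum, by 4.1 kcal/mol, both in electronic energy in the gas phase.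

That leaves the far end of the path, where the allene and carbon dioxide stand.

The step shows a -1.1 kcal/mol reaction energy in electronic energy between the minima at the two ends of the path at B3LYP-D3(BJ)/def2-SVP in the gas phase.

The step also shows a 0.7 kcal/mol reaction energy in electronic energy between the minima at the two ends of the path at ωB97M-V/def2-TZVP//B3LYP-D3(BJ)/def2-SVP in the gas phase.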